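`O=S(=O)(c1ccccc1)/[CH:4]=[CH:7]/[CH:5]=[CH2:8].N#C[C:1]#[CH:2]>>N#C[C:1]1=[CH:2][C@@H:4](S(=O)(=O)c2ccccc2)[CH:7]=[CH:5][CH2:8]1`

`CC/[CH:4]=[CH:7]/[CH:5]=[CH2:8].N#C[C:1]#[CH:2]>>CC[C@H:4]1[CH:7]=[CH:5][CH2:8][C:1](C#N)=[CH:2]1`

As drawn, from left to right, either reaction is a Diels-Alder reaction with an alkyne as the dienophile.

The single change between the two structures is the group on C4: the phenylsulfonyl member carries a phenylsulfonyl group there, attached through its sulfur atom, and the ethyl member carries an ethyl group, attached through its methylene carbon. In each member the diene is an open chain of four carbons in the order C4, C7, C5, C8, with double bonds C7-C4 and C8-C5 joined by the single bond C5-C7. C8 is an unsubstituted methylene end, and C4 bears one hydrogen beside its group. The dienophile is the same molecule in both reactions: an alkyne with the triple bond C1-C2, a cyano group on C1 and a hydrogen on C2. Two bonds form, C8-C1 and C4-C2, and no bond breaks as drawn. C7-C4 and C8-C5 each drop to a single bond, C5-C7 rises to a double bond, and C1-C2 is a double bond in the products. The changed group sits directly on a reacting atom: C4 is one of the two diene atoms that acquire a new bond. Each product is a six-membered carbon ring, with the ring order C1, C2, C4, C7, C5, C8 and double bonds at C1-C2 and C5-C7. The cyano group stands on C1, C8 is a ring methylene, and C4 is a stereocentre bearing a hydrogen and the phenylsulfonyl or ethyl group.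

Every barrier below is an electronic energy at B3LYP-D3(BJ)/def2-SVP; the zero of both barriers is the separated molecules; gaps of 1.0 kcal/mol or less are left uncalled; both media use one set of geometries, optimised in the gas phase. In the gas phase one finds a barrier of 10.8 kcal/mol for the phenylsulfonyl member and of 13.4 kcal/mol for the ethyl member; between the two lies a gap of 2.6 kcal/mol, the phenylsulfonyl member being the lower. The barriers in a conductor-like polarizable continuum model of acetonitrile are 12.5 kcal/mol for the phenylsulfonyl member and 12.7 kcal/mol for the ethyl member: 0.2 kcal/mol apart, and so too close to call. With the change of medium the phenylsulfonyl member's barrier moves by +1.7 kcal/mol and the ethyl member's by -0.7 kcal/mol; the gap between the two, counted as the ethyl member's barrier less the phenylsulfonyl member's, changes from +2.6 kcal/mol to +0.2 kcal/mol, by 2.4 kcal/mol. Across 195 counted pairs of 214 reactions in this class, the sizes of the moves have these medians: 0.7 kcal/mol for a barrier, 0.5 kcal/mol for a gap; for eight of ten gaps the move is 0.9 kcal/mol or less; of the 122 pairs with a called gap in the gas phase the order is the same in the conductor-like model of acetonitrile for 108, the other way round for none and too close to call for 14; the class's count takes in this pair too. Turning to a further pair of the class, the estimate of the gap in the conductor-like model of acetonitrile is the gap in the gas phase, to within 0.9 kcal/mol in eight cases of ten; against a gap's 0.5 kcal/mol, a barrier's own median move is 0.7 kcal/mol: more, but not twice as much; what is counted is what the change of medium does to a pair's gap, not the error of the continuum model. Here the gap moves by 2.4 kcal/mol, which is beyond the allowance of 0.9 kcal/mol; the pair's order, called in the gas phase, comes too close to call in the conductor-like model of acetonitrile.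

How often such an estimate holds was counted on some computed cases of the class; for further cases it may hold less often.

Outside that comparison, on the same geometries, the more reliable ωB97M-V/def2-TZVP gives gas-phase barriers of 18.1 kcal/mol for the phenylsulfonyl member and 19.0 kcal/mol for the ethyl member. By those values the two barriers are too close to rank. In acetonitrile, by the same solvent shifts as above, they become 19.8 kcal/mol for the phenylsulfonyl member and 18.3 kcal/mol for the ethyl member, so there the ethyl member has the lower barrier.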